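The task is to follow one reaction along its path, from the drawn structures to its barrier and reaction energy: `O=C1CC[N+:2](=[CH2:8])[N-:1]1.C[C:6]#[C:5]c1ccco1>>C[C:6]1=[C:5](c2ccco2)[CH2:8][N:2]2CCC(=O)[N:1]21`.

As drawn, from left to right, this step is a 1,3-dipolar cycloaddition of an azomethine imine to an alkyne.

On the left stand two molecules. `[CH2:8]=[N+:2]1CCC(=O)[N-:1]1` is a five-membered ring that holds two neighbouring nitrogen atoms, a carbonyl group and two methylene groups. N1 carries the negative formal charge and is bonded to the carbonyl carbon. N2 carries the positive formal charge, is bonded to a ring methylene group and holds C8, an exocyclic methylene carbon, through a double bond. `C[C:6]#[C:5]c1ccco1` is an alkyne: C6 bears a methyl group, and C5 bears a furan ring, joined through the ring carbon next to the oxygen.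

The drawing asks for two new bonds. C8-C5 forms between the methylene carbon and the alkyne carbon that bears the furan ring, and N1-C6 forms between the negatively charged nitrogen and the alkyne carbon that bears the methyl group. In the same drawing, C8-N2 drops to a single bond and C5-C6 drops to a double bond. The product `C[C:6]1=[C:5](c2ccco2)[CH2:8][N:2]2CCC(=O)[N:1]12` has two fused five-membered rings that share a nitrogen-nitrogen bond. In the new ring, the carbon-carbon double bond carries the methyl group on C6 and the furan ring on C5, and the carbonyl group stays on N1.

With the structures read, the path comes next. What follows is electronic energy at B3LYP-D3(BJ)/def2-SVP in the gas phase, with each barrier counted from the complex of the two partners, wherever nothing else is named. Bond orders are Wiberg bond orders in the IAO basis. The pairs of atoms to watch are C8 with C5 and N1 with C6. Once 3% of the stretch of the path in which the bonds change lies behind, the electronic energy at B3LYP-D3(BJ)/def2-SVP in the gas phase has come to 9.1 kcal/mol above the complex of the two partners; C8-C5 measures 2.69 Å (bond order 0.06), N1-C6 measures 2.64 Å (0.06).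

Where does the transition state lie? The transition state lies at 37% of the stretch of the path in which the bonds change.

How high is the barrier there? Its height comes out as a 15.0 kcal/mol barrier in electronic energy above the complex of the two partners at B3LYP-D3(BJ)/def2-SVP in the gas phase. Beside it stands a 17.1 kcal/mol barrier in electronic energy above the complex of the two partners at ωB97M-V/def2-TZVP//B3LYP-D3(BJ)/def2-SVP in the gas phase.

How far have the two forming bonds come at the transition state? Early or late is judged here by the bond orders: on average the two forming bonds have come 27% of their way at the transition state (early under 40%, late over 60%), which makes it early; the place on the way, in per cent of the stretch, is a second measure. Along the path the bonds change in one stage.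

The same two bonds, C8-C5 and N1-C6, are the ones to read at the next point. Once 74% of the stretch of the path in which the bonds change lies behind, the electronic energy at B3LYP-D3(BJ)/def2-SVP in the gas phase has come to 7.2 kcal/mol below the complex of the two partners; C8-C5 measures 1.65 Å (bond order 0.88), N1-C6 measures 1.89 Å (0.70).

The path goes on beyond the point at 74% of that stretch: the energy there is still 43.7 kcal/mol above the minimum at the product end of the path. The step as a whole has a reaction energy of -50.9 kcal/mol in electronic energy between the minima at the two ends of the path at B3LYP-D3(BJ)/def2-SVP in the gas phase.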